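`CO[C:1](=[CH2:3])[O:5][CH2:7][C:4](c1ccncc1)=[CH2:2]`

What does replacing the 4-pyridyl group on C4 of `[CH2:3]=[C:1](OC)[O:5][CH2:7][C:4](=[CH2:2])c1ccncc1` by the acetamido group of `[CH2:2]=[C:4]([CH2:7][O:5][C:1](=[CH2:3])OC)NC(C)=O` do to the step that joins C3 to C2 and detaches C7 from O5?

C3-C2 has to form and O5-C7 has to break in both members, as the reaction of the 4-pyridyl member shows: `CO[C:1](=[CH2:3])[O:5][CH2:7][C:4](c1ccncc1)=[CH2:2]>>CO[C:1]([CH2:3][CH2:2][C:4](c1ccncc1)=[CH2:7])=[O:5]`. The acetamido member, `CO[C:1]([O:5][CH2:7][C:4](NC(C)=O)=[CH2:2])=[CH2:3]>>CO[C:1](=[O:5])[CH2:3][CH2:2][C:4](NC(C)=O)=[CH2:7]`, carries the same labels. In the same step C1-O5 rises to a double bond, C3-C1 drops to a single bond, C7-C4 rises to a double bond and C4-C2 drops to a single bond. The atoms C1, C3, C2, C4, C7 and O5 make up the ring of six atoms in which all of this happens.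

The varied group sits on C4. C4 keeps its three neighbours; it is bonded to C2 and to C7, so the group stands next to one end of each of the two bonds that change partners. Three questions are open. How high is the barrier with each group? How far has each of the two bonds come at the transition state? Where does the step end?

Throughout, energies are given in electronic energy at ωB97M-V/def2-TZVP//B3LYP-D3(BJ)/def2-SVP in the gas phase and a barrier is counted from the reactant at its lowest located minimum, unless something else is named. Each member's transition state is a boat; the chair paths are not compared here. In the calculation, going from the 4-pyridyl member to the acetamido member raises the barrier in electronic energy above the reactant at its lowest located minimum at ωB97M-V/def2-TZVP//B3LYP-D3(BJ)/def2-SVP in the gas phase by 4.0 kcal/mol, from 25.9 kcal/mol to 29.9 kcal/mol.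

For the transition states, bond orders are Wiberg bond orders in the IAO basis, at B3LYP-D3(BJ)/def2-SVP. C7 is bonded to C4, the atom that carries the group. The breaking bond is the one to look at next: how far has O5-C7 come? The share of its change in bond order that O5-C7 has made at the transition state of the acetamido member, 50%, is larger than that at the transition state of the 4-pyridyl member, 44%. Within the acetamido member alone, O5-C7 is further along than C3-C2 at the transition state of the acetamido member.

C2, the other neighbour of C4, carries the new bond. What of C3-C2, and of the mean of the two bonds? The two members are about the same in the mean share of their change in bond order that the two forming and breaking bonds have made and the share of its change in bond order that C3-C2 has made, all at the transition state. How evenly do the two bonds change in each member? The synchronicity at the transition state of the acetamido member, 0.67, is smaller than that at the transition state of the 4-pyridyl member, 0.79. And where on the path does the saddle point lie? The transition state is early in both members.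

Turning to the energies that come with the geometries themselves, the barrier in electronic energy above the reactant at its lowest located minimum at B3LYP-D3(BJ)/def2-SVP in the gas phase for the 4-pyridyl member, 21.3 kcal/mol, is lower than that for the acetamido member, 23.6 kcal/mol.

Each step ends at an ester, `[CH2:7]=[C:4]([CH2:2][CH2:3][C:1](=[O:5])OC)c1ccncc1` for the 4-pyridyl member and `[CH2:7]=[C:4]([CH2:2][CH2:3][C:1](=[O:5])OC)NC(C)=O` for the acetamido member, with C7 now a methylene end on a double bond to C4. How much energy separates each product from its reactant? The reaction energy in electronic energy between the reactant and the product, each at its lowest located minimum at ωB97M-V/def2-TZVP//B3LYP-D3(BJ)/def2-SVP in the gas phase for the acetamido member, -39.5 kcal/mol, is lower than that for the 4-pyridyl member, -37.2 kcal/mol.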